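`C/[N:8]=[N+:2](\C)[N-:1]c1c(F)c(F)c(F)c(F)c1F.Br[C:7]#[CH:9]>>C[N:8]1[N:2](C)[N:1](c2c(F)c(F)c(F)c(F)c2F)[C:7](Br)=[CH:9]1`

`C/[N:8]=[N+:2](\C)[N-:1]c1ccccc1.Br[C:7]#[CH:9]>>C[N:8]1[N:2](C)[N:1](c2ccccc2)[C:7](Br)=[CH:9]1`

One class holds both reactions shown: taken from left to right as drawn, either one is a 1,3-dipolar cycloaddition of an azimine to an alkyne.

Same in the pentafluorophenyl member and the phenyl member: the alkyne, with bromine on C7 and hydrogen on C9, and the azimine chain of three nitrogens, N8, N2 and N1 in a row, with a methyl group on N8 and another on N2. Left-hand side, each time: two separate molecules. In the azimine, N8-N2 is drawn as a double bond, N2 carries the formal plus charge and N1 the formal minus charge. C9-C7 is drawn triple. Right-hand side, each time: one molecule, a five-membered ring of N8, N2, N1, C7 and C9, with no formal charges as drawn.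

Two new bonds close that ring: N8-C9 forms and N1-C7 forms. N8-N2 drops to a single bond, and C9-C7 stands as a double bond on the right. Nothing breaks outright in the drawing.

The one changed group is the aryl group on N1: phenyl in the phenyl member, pentafluorophenyl in the pentafluorophenyl member, with five fluorines in place of the five ring hydrogens. On the left it sits directly on N1, an atom that takes on a new bond. On the right it sits on N1 again, now a ring atom bonded to C7 and N2. The fluorines stand further off, on the carbons of the aryl ring.

Right-hand side less left-hand side, taken between the separate, relaxed molecules of the two sides: that is either member's reaction energy; the four reaction energies are electronic energies, computed at B3LYP-D3(BJ)/def2-SVP; a difference of 1.0 kcal/mol or less is too close to call; above that, the lower reaction energy is the more negative or less positive one; in the solvent model no structure is relaxed again: reactants and products stand as optimised in the gas phase.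

For the reaction energy in the gas phase the calculation returns -58.7 kcal/mol for the pentafluorophenyl member and -59.2 kcal/mol for the phenyl member; neither is named as the lower, since 0.5 kcal/mol is too close to call.

In a conductor-like polarizable continuum model of toluene the pentafluorophenyl member shows a reaction energy of -55.5 kcal/mol, the phenyl member one of -56.8 kcal/mol; the phenyl member's reaction energy is the lower of the two, by 1.3 kcal/mol.

Subtracting the pentafluorophenyl member's reaction energy from the phenyl member's gives the energy of a formal exchange: the phenyl member's reaction forwards, the pentafluorophenyl member's backwards.

On going from the gas phase to the conductor-like model of toluene the reaction energy of the pentafluorophenyl member shifts by +3.2 kcal/mol, the one of the phenyl member by +2.4 kcal/mol; that takes the difference from -0.5 kcal/mol to -1.3 kcal/mol: a change of 0.8 kcal/mol.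

In this class, where 570 pairs of 377 reactions are counted, signs aside, the median is 3.7 kcal/mol for a reaction energy's shift and 0.8 kcal/mol for a difference's change, and 1.7 kcal/mol bounds the change in eight pairs out of ten; 447 pairs can be ranked in the gas phase, and in the conductor-like model of toluene the ranking is unchanged in 423, reversed in none and lost, as too close, in 24; this pair was itself counted.

On a further pair from this class, estimate the difference in the conductor-like model of toluene by the one in the gas phase; eight times out of ten the two lie within 1.7 kcal/mol; of the 447 ranked pairs the ranking survives in 423; for a single reaction energy the median shift is 3.7 kcal/mol, two times the difference's 0.8 kcal/mol or more; the counts compare one setting with the other and give no verdict on the continuum model.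

For this pair the rule is off by 0.8 kcal/mol, a miss within the 1.7 kcal/mol that covers eight pairs in ten; the call is too close in the gas phase; in the conductor-like model of toluene the lower reaction energy belongs to the phenyl member.

How often such an estimate holds was counted on some computed cases of the class; for further cases it may hold less often.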